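`CC[C:2](C)=[N+:3]=[N-:9].C[C:8]#[CH:1]>>CC[C@@:2]1(C)[N:3]=[N:9][CH:1]=[C:8]1C` and `CC[C:2](C)=[N+:3]=[N-:9].CCO[C:8]#[CH:1]>>CCO[C:8]1=[CH:1][N:9]=[N:3][C@:2]1(C)CC`

The pair shown is made of two reactions of a single class: from left to right as drawn, a 1,3-dipolar cycloaddition of a diazo compound to an alkyne each time.

The single change: the methyl member carries a methyl group on C8, and the ethoxy member carries an ethoxy group there, bound to C8 through its oxygen. On the left-hand side of each reaction stand two separate molecules. One is the same diazo compound in both members: C2 bears a methyl and an ethyl group and is double-bonded to N3, and N3 is double-bonded to the terminal N9, with a formal positive charge on N3 and a formal negative charge on N9. The other is a terminal alkyne, C8 triple-bonded to C1, with a hydrogen on C1 and the varied group on C8. On the right-hand side stands one neutral molecule with a ring of five atoms: C2, N3, N9, C1, C8. Two bonds are new in both members, C2-C8 and N9-C1. C2-N3 drops to a single bond, and C8-C1 is a double bond where the left-hand side has a triple bond. No bond is gone outright. The varied group sits directly on an atom whose bonds change, C8, on both sides: an alkyne carbon on the left, and on the right a ring carbon joined to C2 and double-bonded to C1.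

Either member's reaction energy is a difference between the separate, relaxed molecules of the two sides: right-hand side less left-hand side; the level B3LYP-D3(BJ)/def2-SVP and electronic energy are common to the four reaction energies; lower means further towards the negative; at 1.0 kcal/mol or less apart, two reaction energies are too close to call; the structures of reactants and products were optimised once, in the gas phase, and both media use them.

In the gas phase the methyl member shows a reaction energy of -56.5 kcal/mol, the ethoxy member one of -67.3 kcal/mol; the ethoxy member's reaction energy is the lower of the two, by 10.8 kcal/mol.

The methyl member's reaction energy in a conductor-like polarizable continuum model of toluene amounts to -57.0 kcal/mol, the ethoxy member's to -68.0 kcal/mol; the ethoxy member's reaction energy is the lower of the two, by 11.0 kcal/mol.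

On paper, the ethoxy member's reaction forwards and the methyl member's backwards add up to an exchange, whose energy is the ethoxy member's reaction energy less the methyl member's.

From the gas phase to the conductor-like model of toluene, -0.5 kcal/mol is the shift of the methyl member's reaction energy and -0.7 kcal/mol that of the ethoxy member's; with its sign, the difference is -10.8 kcal/mol before and -11.0 kcal/mol after the change, 0.2 kcal/mol apart.

The count for this class covers 329 pairs built from 315 reactions: signs aside, the median is 0.5 kcal/mol for a reaction energy's shift and 0.3 kcal/mol for a difference's change, and 0.8 kcal/mol bounds the change in eight pairs out of ten; a lower member can be named in the gas phase in 261 pairs: in the conductor-like model of toluene the same member is lower in 241, the other in none, and the call is too close in 20; this pair is part of that count.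

If the pair is a new one of this class, the difference in the gas phase is kept as the estimate in the conductor-like model of toluene, with 0.8 kcal/mol either way covering eight cases out of ten; the lower member stays the lower in 241 of 261 pairs that can be ranked; the 0.3 kcal/mol of a difference compares with 0.5 kcal/mol for a reaction energy on its own: larger, though not double; the counts compare one setting with the other and give no verdict on the continuum model.

Held against that rule, this pair's difference changes by 0.2 kcal/mol, within the rule's 0.8 kcal/mol; and the ethoxy member keeps the lower reaction energy from the gas phase to the conductor-like model of toluene.

How often such an estimate holds was counted on some computed cases of the class; for further cases it may hold less often.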